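`C[C:7]#[CH:5].c1cc([S:4][OH:6])ccn1>>C[C:7](=[CH2:5])[S@:4](c1ccncc1)=[O:6]`

`C[C:7]#[CH:5].COc1ccc([S:4][OH:6])cc1>>COc1ccc([S@@:4]([C:7](C)=[CH2:5])=[O:6])cc1`

Each of the two reactions drawn here, read from left to right, is a syn addition of a sulfenic acid to an alkyne over five centres, giving the vinyl sulfoxide.

The single change between the two structures is the ring on S4: a 4-pyridyl group in the 4-pyridyl member, a 4-methoxyphenyl group in the 4-methoxyphenyl member. In each case this ring is bonded directly to S4, a reacting atom that gains a bond. The point of difference lies further off, at the ring position opposite the carbon bonded to S4: a ring nitrogen in the 4-pyridyl member, a carbon bearing the methoxy group in the 4-methoxyphenyl member. The alkyne is propyne in both reactions, with the methyl group on C7 and a terminal hydrogen on C5. Each sulfenic acid has S4 bonded to its ring and to O6, and O6 bears H6. Two bonds form and one breaks, alike in both members: C5-H6 forms at the terminal carbon, C7-S4 forms at the internal carbon, and O6-H6 breaks. O6 stays on S4 and is drawn doubly bonded to it in the products, where C5-C7 is drawn as a double bond. In each vinyl sulfoxide, S4 carries its ring, O6 and C7, C7 carries the methyl group, and C5 is a methylene end.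

The energies at both levels rest on the geometries optimised at B3LYP-D3(BJ)/def2-SVP; gaps of 1.0 kcal/mol or less are left uncalled; electronic energy and the gas phase hold for every barrier here; the two barriers have one kind of zero: the separated molecules. At B3LYP-D3(BJ)/def2-SVP the calculation gives 7.8 kcal/mol for the 4-pyridyl member and 6.6 kcal/mol for the 4-methoxyphenyl member: the 4-methoxyphenyl member has the lower one, by 1.2 kcal/mol. The 4-pyridyl member's barrier stands at 9.0 kcal/mol and the 4-methoxyphenyl member's at 8.0 kcal/mol at B3LYP-D3(BJ)/def2-TZVP, a gap of 1.0 kcal/mol: too close to call. Going from B3LYP-D3(BJ)/def2-SVP to B3LYP-D3(BJ)/def2-TZVP, the barrier of the 4-pyridyl member moves by +1.2 kcal/mol, that of the 4-methoxyphenyl member by +1.4 kcal/mol; the 4-methoxyphenyl member's barrier less the 4-pyridyl member's makes a gap of -1.2 kcal/mol before the change and of -1.0 kcal/mol after, a move of 0.2 kcal/mol. Taking the counted pairs of the class together, 212 pairs of 169 reactions, the median size of a barrier's move is 1.8 kcal/mol, that of a gap's move 0.3 kcal/mol; 0.6 kcal/mol or less holds for eight of ten gaps; counted over the 99 pairs whose gap is called at B3LYP-D3(BJ)/def2-SVP: the same order at B3LYP-D3(BJ)/def2-TZVP in 86, the other order in none, too close to call in 13; the count holds this pair too. When a further pair of the class is taken up, take the gap at B3LYP-D3(BJ)/def2-SVP as the estimate of the gap at B3LYP-D3(BJ)/def2-TZVP, usually to within 0.6 kcal/mol; a single barrier is another matter: its median move, 1.8 kcal/mol, is at least twice the gap's, 0.3 kcal/mol; these numbers leave aside how near either level comes to the truth. The gap of this pair moves by 0.2 kcal/mol, which lies within the 0.6 kcal/mol of eight in ten; the order of the two is called at B3LYP-D3(BJ)/def2-SVP and too close to call at B3LYP-D3(BJ)/def2-TZVP.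

How often such an estimate holds was counted on some computed cases of the class; for further cases it may hold less often.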